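A: How far can the median of a class stand in for one of its members? I have a case to try it on.
B: Start with the structures.
A: The reactant is `[H]/N=[C:3](/C[O-:1])[N+:5](C)(C)[CH3:2]`. It carries an alkoxide oxygen, O1, and a trimethylammonium nitrogen, N5, in one molecule. N5 sits on the imine carbon C3, and O1 hangs on the methylene group next to C3.
B: And the product?
A: `[H]/N=[C:3](/C[O:1][CH3:2])[N:5](C)C`. One methyl carbon, C2, has left N5 and now sits on O1. C2-O1 forms and C2-N5 breaks, and the two formal charges of the reactant are gone.
B: Then the reacting atoms close a ring on the way. How large is it?
A: Count it round: O1, the methylene carbon, C3, N5, C2. The ring at the transition state has five atoms.
B: Now the class. By what do its members belong to it?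
A: Here is the definition, and then the count.

The class is defined by the bonds that form, break and change their bond order (C2-O1 forms, C2-N5 breaks, and N5-C3 changes its bond order), by one reactant molecule and by the RGD1 data set, computed anew at B3LYP-D3(BJ)/def2-SVP; nothing else is shared by rule.

The numbers of the class are counted over the 47 reactions of this class from the RGD1 data set that we have computed anew, each with a path of our own that joins its two ends.

B: Before I hear a median, how close does such a card come over its own members?
A: One convention for the energies: barriers are counted from the minimum at the reactant end of the path; unless something else is named they are given in electronic energy, in the gas phase, at ωB97M-V/def2-TZVP//B3LYP-D3(BJ)/def2-SVP. The test of the card against itself leaves a mean absolute error of 8.0 kcal/mol for the card's own estimate of the barrier in electronic energy (the median of the other members), each member left out in turn.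
B: Good. Where does the middle of the class lie?
A: The anchor is a median barrier of the class of 27.2 kcal/mol in electronic energy above the minimum at the reactant end of the path. Toward the bottom of the spread stands a 10th-percentile barrier of the class of 18.2 kcal/mol. The reaction energies have their middle too, with a median reaction energy of the class of -24.0 kcal/mol in electronic energy.
B: That median is not this reaction's barrier. What does the card say for the case in hand?
A: Checked against the calculation, the class card's estimate of 26.9 kcal/mol for the barrier in electronic energy above the minimum at the reactant end of the path at ωB97M-V/def2-TZVP//B3LYP-D3(BJ)/def2-SVP in the gas phase, made without this reaction, came out 4.9 kcal/mol too low.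
B: And the case itself?
A: The path from alkoxide to ether passes over a barrier of 31.8 kcal/mol in electronic energy above the minimum at the reactant end of the path at ωB97M-V/def2-TZVP//B3LYP-D3(BJ)/def2-SVP in the gas phase. The ether end of that path lies at a reaction energy of -51.3 kcal/mol in electronic energy between the minima at the two ends of the path at ωB97M-V/def2-TZVP//B3LYP-D3(BJ)/def2-SVP in the gas phase.
B: Where on the path does the top sit?
A: By the calculation's own measure, the saddle point is central.
B: Then the lengths. Which range does the class cover for the two bonds?
A: For the new bond the upper end is a 90th-percentile C2-O1 length of 2.05 Å at the transition states of the class. The breaking bond spans from a 10th-percentile C2-N5 length of 1.53 Å to a 90th-percentile C2-N5 length of 1.99 Å.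
B: What did the card give for this reaction?
A: For the oxygen side, the class card's estimate of 1.71 Å for C2-O1 at the transition state, made without this reaction, came out 0.44 Å too short. For the nitrogen side, the class card's estimate of 1.59 Å for C2-N5 at the transition state, made without this reaction, came out 0.41 Å too short.
B: And the optimised saddle point itself?
A: It has lengths of 2.15 Å for C2-O1 and 2.00 Å for C2-N5 at the transition state.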